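`N[c:8]1[nH][cH:2][c:9]([NH2:1])[cH:3]1`

Let us start with the ring in which the bonds change: at the saddle point the reacting atoms N1, C2 and C9 form a ring of three atoms. We draw the reactant, `N[c:8]1[nH][cH:2][c:9]([NH2:1])[cH:3]1`, and beside it the product, `N[C+:8]1N[C@@H:2]([NH2:1])[C-:9]=[CH:3]1`. In the reactant the amino nitrogen N1 sits on C9, and C2 is the ring carbon next door, carrying a hydrogen. In the product the same nitrogen sits on C2. So C9-N1 breaks and N1-C2 forms, and the amino group has walked from one ring carbon to its neighbour. As drawn, the product carries a formal negative charge on C9 and a formal positive charge on C8, the carbon that holds the other amino group.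

The saddle point and the minima on both sides are optimised at B3LYP-D3(BJ)/def2-SVP; every other level is a single point on those geometries. We have two questions on the board. How high is the climb from the reactant minimum to this saddle point? And how much does the number move when the level changes while the geometries stay put?

Before any energy we fix our convention: what follows is electronic energy at B3LYP-D3(BJ)/def2-SVP in the gas phase wherever nothing else is named, with each barrier counted from the minimum at the reactant end of the path. For the geometry's own level the calculation gives an 85.9 kcal/mol barrier in electronic energy above the minimum at the reactant end of the path at B3LYP-D3(BJ)/def2-SVP in the gas phase.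

Now we go through the other levels, one functional at a time. With the dispersion term left away the calculation gives an 86.4 kcal/mol barrier in electronic energy above the minimum at the reactant end of the path at B3LYP/def2-SVP//B3LYP-D3(BJ)/def2-SVP in the gas phase. The next functional yields an 83.2 kcal/mol barrier in electronic energy above the minimum at the reactant end of the path at M06-2X/def2-TZVP//B3LYP-D3(BJ)/def2-SVP in the gas phase. The third yields an 82.4 kcal/mol barrier in electronic energy above the minimum at the reactant end of the path at ωB97M-V/def2-TZVP//B3LYP-D3(BJ)/def2-SVP in the gas phase.

The reaction energies get their own corner of the board. At the geometry's own level the calculation gives a reaction energy of 51.9 kcal/mol in electronic energy between the minima at the two ends of the path at B3LYP-D3(BJ)/def2-SVP in the gas phase. Next we write down a reaction energy of 52.2 kcal/mol in electronic energy between the minima at the two ends of the path at B3LYP/def2-SVP//B3LYP-D3(BJ)/def2-SVP in the gas phase. Then comes a reaction energy of 51.4 kcal/mol in electronic energy between the minima at the two ends of the path at M06-2X/def2-TZVP//B3LYP-D3(BJ)/def2-SVP in the gas phase. The list closes with a reaction energy of 48.4 kcal/mol in electronic energy between the minima at the two ends of the path at ωB97M-V/def2-TZVP//B3LYP-D3(BJ)/def2-SVP in the gas phase.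

That leaves the shifts of the barrier, in the same order of levels. According to the calculation, going from B3LYP-D3(BJ)/def2-SVP to B3LYP/def2-SVP//B3LYP-D3(BJ)/def2-SVP, in electronic energy in the gas phase, moves the barrier, counted from the minimum at the reactant end of the path, by 0.5 kcal/mol, which counts as about the same. For the second functional, going from B3LYP-D3(BJ)/def2-SVP to M06-2X/def2-TZVP//B3LYP-D3(BJ)/def2-SVP, in electronic energy in the gas phase, lowers the barrier, counted from the minimum at the reactant end of the path, by 2.7 kcal/mol. For the third, going from B3LYP-D3(BJ)/def2-SVP to ωB97M-V/def2-TZVP//B3LYP-D3(BJ)/def2-SVP, in electronic energy in the gas phase, lowers the barrier, counted from the minimum at the reactant end of the path, by 3.5 kcal/mol.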